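`CC[N:1]=[N+:6]=[N-:5].C1CC[C:3](=[CH2:8])C1`

Take the atoms N1, N6, N5, C3 and C8: at the saddle point these five form the ring in which the bonds change. Here is the step as drawn: `CC[N:1]=[N+:6]=[N-:5].C1CC[C:3](=[CH2:8])C1>>CC[N:1]1[N:6]=[N:5][C:3]2(CCCC2)[CH2:8]1`. What can you read off the structures? On the left, the azide chain runs N1, N6, N5, with an ethyl group on N1. In the other molecule, C3 is a member of a carbon ring and carries the methylene end C8 through a double bond. The step drawn here, read from left to right, is a 1,3-dipolar cycloaddition of an azide to an alkene.

Which bonds must form? N1-C8 forms and N5-C3 forms, one new bond at each end of the azide chain. C8-C3 drops to a single bond, and so does N1-N6. On the right of the arrow, C3 belongs to two rings.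

Where do the structures come from? The saddle point and the minima on both sides were optimised at B3LYP-D3(BJ)/def2-SVP, in gas phase, and each other level here is a single point on those structures. So what is open? How high is the barrier, how much energy does the reaction give off, and how far does each number differ from level to level?

Unless the sentence names something else, read every energy as electronic energy at B3LYP-D3(BJ)/def2-SVP in the gas phase and every barrier as measured from the separated molecules. For this step the calculation finds a 15.3 kcal/mol barrier above the separated molecules, in electronic energy at B3LYP-D3(BJ)/def2-SVP in the gas phase. And the two sides of the arrow? Between them stands a reaction energy that comes to -29.1 kcal/mol between the separate, relaxed molecules of the two sides, in electronic energy at B3LYP-D3(BJ)/def2-SVP in the gas phase.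

Now keep the basis set and change the functional. What do you get for the same saddle point? This time the step has a 19.6 kcal/mol barrier above the separated molecules, in electronic energy at ωB97X-D/def2-SVP//B3LYP-D3(BJ)/def2-SVP in the gas phase. The two sides of the arrow are separated by a reaction energy that comes to -35.9 kcal/mol between the separate, relaxed molecules of the two sides, in electronic energy at ωB97X-D/def2-SVP//B3LYP-D3(BJ)/def2-SVP in the gas phase. How large is the shift? From B3LYP-D3(BJ)/def2-SVP to ωB97X-D/def2-SVP//B3LYP-D3(BJ)/def2-SVP the barrier, counted from the separated molecules, rises by 4.3 kcal/mol; both barriers are in electronic energy in the gas phase.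

Next, go back to the functional of the geometry and change the basis set. The same structures now yield a 14.5 kcal/mol barrier above the separated molecules, in electronic energy at B3LYP-D3(BJ)/6-31G(d)//B3LYP-D3(BJ)/def2-SVP in the gas phase. For the whole reaction you read a reaction energy that comes to -30.3 kcal/mol between the separate, relaxed molecules of the two sides, in electronic energy at B3LYP-D3(BJ)/6-31G(d)//B3LYP-D3(BJ)/def2-SVP in the gas phase. And the shift? From B3LYP-D3(BJ)/def2-SVP to B3LYP-D3(BJ)/6-31G(d)//B3LYP-D3(BJ)/def2-SVP the barrier, counted from the separated molecules, moves by 0.8 kcal/mol: the two values count as about the same; both barriers are in electronic energy in the gas phase.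

One level remains, on that same basis set. Here the saddle point stands at a 21.1 kcal/mol barrier above the separated molecules, in electronic energy at B3LYP/6-31G(d)//B3LYP-D3(BJ)/def2-SVP in the gas phase. The reaction as a whole comes out with a reaction energy that comes to -23.5 kcal/mol between the separate, relaxed molecules of the two sides, in electronic energy at B3LYP/6-31G(d)//B3LYP-D3(BJ)/def2-SVP in the gas phase. What is the shift this time? From B3LYP-D3(BJ)/def2-SVP to B3LYP/6-31G(d)//B3LYP-D3(BJ)/def2-SVP the barrier, counted from the separated molecules, rises by 5.8 kcal/mol; both barriers are in electronic energy in the gas phase.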